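`O=c1o[cH:1][cH:3][cH:7][c:5]1C(F)(F)F.FC(F)(F)[C:2]#[CH:8]>>O=C1O[C@H:1]2[CH:3]=[CH:7][C@:5]1(C(F)(F)F)[CH:8]=[C:2]2C(F)(F)F`

`O=c1o[cH:1][cH:3][cH:7][c:5]1C(F)(F)F.c1coc([C:2]#[CH:8])n1>>O=C1O[C@@H:1]2[CH:3]=[CH:7][C@@:5]1(C(F)(F)F)[CH:8]=[C:2]2c1ncco1`

The two reactions shown share their class: either one, taken from left to right as drawn, is a Diels-Alder reaction of a 2-pyrone with an alkyne.

One group separates these two reactions: the alkyne of the trifluoromethyl member has a trifluoromethyl group on C2, and the alkyne of the oxazol-2-yl member has an oxazol-2-yl group there, joined through the oxazole carbon that lies between the ring oxygen and the ring nitrogen. On the left-hand side of each reaction stand two molecules: the same pyrone, with a trifluoromethyl group of its own on C5, and a terminal alkyne, whose C8 carries a hydrogen. On the right-hand side stands one molecule. It has two bonds that the left-hand side lacks, C5-C8 and C1-C2, between the same labelled atoms in both reactions. No bond between two atoms is gone outright. In the old pyrone ring, C7-C3 rises to a double bond, and C5-C7 and C3-C1 each drop to a single bond. C8-C2 is a triple bond on the left and a double bond on the right. The ring oxygen and the carbonyl carbon now form a bridge between C1 and C5. The changed group stands directly on C2 on both sides, so it is on an atom whose bonds change. On the right, C1 and C8 are next to the group's point of attachment, and C5 is further off, linked to C2 through C8.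

Both reaction energies are defined alike: the difference between the separate, relaxed molecules of the two sides, with the left-hand side subtracted; lower means further towards the negative; at 1.0 kcal/mol or less apart, two reaction energies are too close to call; reactants and products keep their gas-phase structures, and the solvent model is applied to these in a single-point calculation; the level B3LYP-D3(BJ)/def2-SVP and electronic energy are common to the four reaction energies.

In the gas phase the reaction energy of the trifluoromethyl member is -43.9 kcal/mol and that of the oxazol-2-yl member -43.9 kcal/mol; the two are the same to the tenth: too close to call.

The trifluoromethyl member's reaction energy in a conductor-like polarizable continuum model of acetonitrile amounts to -41.4 kcal/mol, the oxazol-2-yl member's to -39.9 kcal/mol; the difference comes to 1.5 kcal/mol, and the lower value belongs to the trifluoromethyl member.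

The difference, the oxazol-2-yl member's reaction energy less the trifluoromethyl member's, is what a formal exchange would cost or give: the oxazol-2-yl member's reaction forwards together with the trifluoromethyl member's backwards.

From the gas phase to the conductor-like model of acetonitrile, +2.5 kcal/mol is the shift of the trifluoromethyl member's reaction energy and +4.0 kcal/mol that of the oxazol-2-yl member's: the difference goes from 0.0 kcal/mol to +1.5 kcal/mol, a change of 1.5 kcal/mol.

The count for this class covers 533 pairs built from 315 reactions: a pair's difference changes by a median of 0.5 kcal/mol, against 2.0 kcal/mol for a reaction energy alone, both as sizes; in eight pairs out of ten the change is 0.9 kcal/mol or less; a lower member is named in the gas phase in 414 pairs; in the conductor-like model of acetonitrile that member stays lower in 383, gives way in none, and the call is too close in 31; this pair is one of the pairs counted for the class.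

For a pair of the class that was not counted, take the difference in the conductor-like model of acetonitrile to be its value in the gas phase: within 0.9 kcal/mol of that value eight times out of ten; of the 414 ranked pairs the ranking survives in 383; single reaction energies are shifted at least twice as much, 2.0 kcal/mol against 0.5 kcal/mol in the median; the 0.9 kcal/mol reflects how the differences scatter, not how accurate the continuum model is.

This pair: a change of 1.5 kcal/mol in the difference, outside the 0.9 kcal/mol that covers eight pairs in ten; the call is too close in the gas phase; in the conductor-like model of acetonitrile the lower reaction energy belongs to the trifluoromethyl member.

How often such an estimate holds was counted on some computed cases of the class; for further cases it may hold less often.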